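The bonds to be made and broken are read from `[H]/[N:7]=[N+:3](\[CH-:6]C)[CH2:5]C>>[H]/[N:7]=[N:3]\[CH:6](C)[CH2:5]C`: C6-C5 forms and C5-N3 breaks. A class here gathers steps in which the same bonds change; in this step a carbon-carbon bond forms and a carbon-nitrogen bond breaks; its fellow members are steps that start from one molecule, from a public data set, recomputed here. Of a structure only the changing bonds, and which of them have an atom in common, decide on membership; 10 non-hydrogen atoms is the largest member's size.

The reactant is a single neutral molecule with two formal charges. N3 carries the positive charge and has three neighbours: N7, C5 and C6. N7 is joined to N3 by a double bond as drawn and carries one hydrogen. C5 is the methylene carbon of an ethyl group on N3. C6 carries the negative charge, one hydrogen and a methyl group, and is joined to N3 by a single bond. The ethyl group changes its point of attachment from N3 to the neighbouring C6. At the saddle point C5, C6 and N3 form a three-membered ring of reacting atoms, and N7 lies outside it. The product has the new C6-C5 bond: C6, now uncharged, bears N3, C5, a methyl group and one hydrogen, and N3, now uncharged as well, bears N7 and C6. The molecule is a diazene with a sec-butyl group on N3.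

B3LYP-D3(BJ)/def2-SVP for energies, geometries and harmonic frequencies alike, an ideal gas at 298.15 K and 1 atm; in this class one molecule passes through the saddle point, and barriers count from the minimum at the reactant end of the path. Three terms lead from the electronic barrier to the free energy of activation: zero-point energy, thermal enthalpy, and minus the temperature times the entropy, each as a change. This step has an electronic barrier of 58.5 kcal/mol; in free energy it stands at 55.2 kcal/mol: a correction of -3.3 kcal/mol. A lone molecule gives up neither its translation nor much of its rotation on the way up, so the entropy term stays small: -0.5 kcal/mol. Counted over 135 of the class's steps, the correction has a median of -1.6 kcal/mol; the middle four fifths reach from -3.1 kcal/mol to -0.2 kcal/mol; the step told here lies under that range. On a further step of the class take 1.6 kcal/mol off the electronic barrier and keep a margin of 1.5 kcal/mol: that held in at least four of five counted steps. Tried on this step: 58.5 kcal/mol with 1.6 kcal/mol taken off comes to 56.9 kcal/mol; the calculation gives 55.2 kcal/mol: 1.7 kcal/mol off, outside the margin.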